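The forecaster could see the structures and the bonds that change, and it could see no number of the calculation. The step as drawn is `C/[N+:9]([CH2-:6])=[CH:5]/c1ccc(F)cc1.FC(F)(F)[CH:1]=[CH2:7]>>C[N:9]1[CH2:6][C@H:1](C(F)(F)F)[CH2:7][C@H:5]1c1ccc(F)cc1`.

The step drawn here, read from left to right, is a 1,3-dipolar cycloaddition of an azomethine ylide to an alkene.

Partner A is `[CH2-:6]/[N+:9](C)=[CH:5]\c1ccc(F)cc1`, which bears C5, C6 and N9, and partner B is `[CH2:7]=[CH:1]C(F)(F)F`, which bears C1 and C7. As drawn, N9 carries the positive charge and a methyl group, C6 carries the negative charge, and C5 bears the fluorophenyl group. C1 bears the trifluoromethyl group, and C7 is the methylene end of the double bond. Two bonds form, C5-C7 and C6-C1, and they close a five-membered ring that contains N9. C5-N9 drops to a single bond, and C7-C1 drops to a single bond.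

How high should the barrier be? The forecaster judged partner A a strongly nucleophilic dipole. It reasoned that no carbonyl or cyano group flanked either end. The forecaster thought the trifluoromethyl group made partner B electron-poor. The frontier orbitals should then match well, and the barrier should be low. The fluorophenyl group on C5 would temper the reactivity slightly.

Which new bond should be the shorter at the transition state? The forecaster reasoned that the trifluoromethyl group would stabilize developing charge on C1. It concluded that C7 was the electrophilic end and well matched to C5. The C6-C1 pairing would bring the most nucleophilic carbon of partner A to the carbon bearing the trifluoromethyl group. C5-C7 should therefore be somewhat shorter, with C6-C1 lagging.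

Where on the path should the transition state lie? The forecaster inferred an early transition state from the low barrier and the strong exergonicity of forming two carbon-carbon bonds.

What, then, does the optimised saddle point look like? It is endo, and its reacting atoms form a ring of five atoms. The structure has C5-C7 measuring 2.46 Å at the transition state. The forecast of 2.22 Å for C5-C7 came out 0.24 Å too short.

The second new contact appears in the calculation as C6-C1 measuring 2.47 Å. The forecast of 2.32 Å for C6-C1 came out 0.15 Å too short, which counts as a hit. For comparison, the closed ring holds C5-C7 measuring 1.55 Å at the product end of the path and C6-C1 measuring 1.56 Å.

How far have the bonds come at that point? Here by bond order is meant the Wiberg bond order in the IAO basis, by charge the IAO charge, at B3LYP-D3(BJ)/def2-SVP. The two new bonds show C5-C7 with a bond order of 0.25 at the transition state and C6-C1 with a bond order of 0.23. Within the partners, the calculation has C5-N9 with a bond order of 1.27, C6-N9 with a bond order of 1.37 and C7-C1 with a bond order of 1.65. C5-C7 has made 22% of its change in bond order, and C6-C1 has made 20% of its change in bond order. On average the two forming bonds stand at 21% of their change in bond order. The blind forecast that the transition state would be early holds: the saddle point is early.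

What happens to the charge between the two molecules? Partner A has given up 0.18 e of charge at the transition state, and partner B has taken up 0.18 e of charge at the transition state.

The energies come next. Energies are given in free energy (harmonic, 1 atm) at ωB97M-V/def2-TZVP//B3LYP-D3(BJ)/def2-SVP in the gas phase and a barrier is counted from the complex of the two partners, unless something else is named.

What does reaching this geometry cost each molecule? The calculation assigns 6.7 kcal/mol of electronic energy to distort partner A into its transition-state shape at B3LYP-D3(BJ)/def2-SVP in the gas phase. Partner B requires 5.2 kcal/mol of electronic energy to distort partner B into its transition-state shape at B3LYP-D3(BJ)/def2-SVP in the gas phase. Set against these stands an electronic interaction energy of -19.3 kcal/mol between the two distorted partners at the transition state at B3LYP-D3(BJ)/def2-SVP in the gas phase.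

What does the whole path look like? The path has a single stage. From one end to the other, the calculation arrives at a reaction energy of -58.6 kcal/mol in free energy (harmonic, 1 atm) between the minima at the two ends of the path at ωB97M-V/def2-TZVP//B3LYP-D3(BJ)/def2-SVP in the gas phase.

How high is the climb to the saddle point? The computed answer is a barrier of 4.4 kcal/mol in free energy (harmonic, 1 atm) above the complex of the two partners at ωB97M-V/def2-TZVP//B3LYP-D3(BJ)/def2-SVP in the gas phase. The blind forecast of 11.0 kcal/mol for the barrier in free energy (harmonic, 1 atm) above the complex of the two partners at ωB97M-V/def2-TZVP//B3LYP-D3(BJ)/def2-SVP in the gas phase came out 6.6 kcal/mol too high.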